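The bonds to be made and broken are named by the atom labels of the reaction as drawn, `FC(F)(F)C(F)(F)[CH:9]=[CH2:10].FC(F)(F)[C:3](=[O:7])[O:1][OH:5]>>FC(F)(F)C(F)(F)[C@@H:9]1[CH2:10][O:5]1.FC(F)(F)[C:3]([OH:7])=[O:1]`. As drawn, from left to right, this step is an epoxidation of an alkene by a peracid (the Prilezhaev reaction). The alkene is `[CH2:10]=[CH:9]C(F)(F)C(F)(F)F`: C9 and C10 are joined by the double bond, C10 is a terminal methylene end bearing two hydrogens, and C9 bears one hydrogen and the pentafluoroethyl group. The peracid is `[O:7]=[C:3]([O:1][OH:5])C(F)(F)F`. Its carbonyl carbon C3 bears the trifluoromethyl group, is double-bonded to O7 and is single-bonded to O1. O1 is joined to O5 in the peroxide link, and O5 carries H5. Both alkene carbons take up O5, so C10-O5 forms and C9-O5 forms. That oxygen parts from the peracid: O5-O1 breaks. It also parts with its hydrogen: O5-H5 breaks, and H5-O7 forms, which places H5 on O7. In the alkene unit, C10-C9 drops to a single bond. In the peracid unit, C3-O7 drops to a single bond and O1-C3 rises to a double bond, so the carbonyl group now lies between C3 and O1. New in `FC(F)(F)C(F)(F)[C@@H:9]1[CH2:10][O:5]1` is a three-membered ring of C9, C10 and O5, and C9, which keeps the pentafluoroethyl group, is a stereocentre as drawn. The other product, `[O:1]=[C:3]([OH:7])C(F)(F)F`, is trifluoroacetic acid, with the hydroxyl group made of O7 and the former H5. Gas phase, electronic energies, barriers from the separated molecules; the geometries come from B3LYP-D3(BJ)/def2-SVP. The barrier of this step: 17.4 kcal/mol at B3LYP/def2-SVP; 13.4 kcal/mol at B3LYP-D3(BJ)/def2-SVP; the move, -4.0 kcal/mol. The class's own record, 149 steps computed alike: a median move of -4.3 kcal/mol, eight of ten from -5.4 kcal/mol to -3.5 kcal/mol: this step lies inside that span. What to allow for on a next step of this class computed alike: 1.1 kcal/mol around the barrier at B3LYP/def2-SVP with the class's median added, as in eight of ten or more of these steps. For this step the sum is 13.1 kcal/mol and the barrier at B3LYP-D3(BJ)/def2-SVP 13.4 kcal/mol: 0.3 kcal/mol apart, within the allowance.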